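What has to happen to the bonds in `C1C[C:8](=[O+:7][O-:4])C1.Clc1ccccc1C[SH:6]>>Clc1ccccc1C[S:6][C:8]1([O:7][OH:4])CCC1`, and what does each molecule look like on the two sides?

C8-S6 and O4-H6 are the two new bonds on the product side, and S6-H6 is the bond that is gone. The step drawn here, read from left to right, is an addition of the S-H bond of a single thiol molecule across a carbonyl oxide, computed in the gas phase.

Start with the carbonyl oxide, `[O-:4][O+:7]=[C:8]1CCC1`. Its C8 is a member of a four-membered carbon ring whose other three atoms are methylene groups. C8 has a double bond to O7, which carries a formal positive charge. O7 is bonded in turn to O4, a terminal oxygen with a formal negative charge.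

The thiol, `[SH:6]Cc1ccccc1Cl`, has S6 bonded to H6 and to a methylene carbon. That methylene carbon stands on a benzene ring, and the neighbouring ring carbon bears a chlorine atom.

The product, `[OH:4][O:7][C:8]1([S:6]Cc2ccccc2Cl)CCC1`, is a single molecule that holds the atoms of both reactants. H6 passes from S6 to O4, and the two oxygens become a hydroperoxy group, with O7 attached to C8 and O4 bearing the former H6. C8-O7 drops to a single bond. The formal charges of O7 and O4 are gone from the drawing. In the product C8 bears S6 and O7 in addition to its two ring neighbours, four single bonds in all. S6 is now a sulfide sulfur between C8 and the benzylic methylene carbon.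

All energies are electronic energies in the gas phase; one set of geometries, optimised at B3LYP-D3(BJ)/def2-SVP, serves both levels; a reaction energy is the difference between the separate, relaxed molecules of the two sides. This step's reaction energy reads -51.7 kcal/mol at M06-2X/def2-TZVP and -51.0 kcal/mol at ωB97M-V/def2-TZVP; the shift is +0.7 kcal/mol. Over 92 counted steps of this class, the same change of level shifts the reaction energy by +0.9 kcal/mol in the median, by +0.7 kcal/mol to +1.2 kcal/mol in eight of ten; this step is among those counted and lies at the lower end of that span. With a further step of this class in hand, the reaction energy at ωB97M-V/def2-TZVP is estimated as the one at M06-2X/def2-TZVP plus 0.9 kcal/mol, give or take 0.3 kcal/mol, as far as that span reaches from the median; what the margin covers is the shift's spread among the counted steps, not the error of either level. This step by the rule: -51.7 kcal/mol plus 0.9 kcal/mol comes to -50.8 kcal/mol; the calculation at ωB97M-V/def2-TZVP has -51.0 kcal/mol; the difference, 0.2 kcal/mol, is inside the margin; the rule aside, 0.7 kcal/mol separates the value at M06-2X/def2-TZVP from the value at ωB97M-V/def2-TZVP.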